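`[H]/N=C(\C[CH:1]=[CH2:2])[CH:7]=[C:6]=O`

The ring of four atoms in which the bonds change, C1, C2, C6 and C7, belongs to the saddle point of the reaction `[H]/N=C(\C[CH:1]=[CH2:2])[CH:7]=[C:6]=O>>[H]/N=C1\C[CH:1]2[C:6](=O)[CH:7]1[CH2:2]2`. Sorted by what happens to the bonds, this step stands with steps that start from one molecule, from a public data set, recomputed at one level, in which likewise two carbon-carbon bonds form and two carbon-carbon double bonds become single bonds. Membership goes by the changing bonds and by which of them share an atom, not by what else the molecule bears; the largest member has 9 non-hydrogen atoms. The starting molecule is an open chain built round one imine carbon, which carries the nitrogen with its hydrogen and two arms. One arm is a methylene group joined to an alkene, in which C1 bears one hydrogen and C2 is a methylene end. The other arm is a ketene: C7 bears one hydrogen and is bonded to the imine carbon, and C6 bears the oxygen. The methylene carbon and the imine carbon stand between C1 and C7 along the chain. In the step, C7-C2 forms, joining the hydrogen-bearing ketene carbon to the methylene end of the alkene. C1-C6 forms, joining the inner alkene carbon to the ketene carbon that bears oxygen. C7-C6 drops to a single bond, and C1-C2 drops to a single bond. The product is a bridged bicyclic ketone with a new four-membered ring and a new five-membered ring, the second closed through the imine carbon and the methylene carbon. C1 and C7 are now the bridgeheads, C2 is a methylene bridge between them, and C6 is a ketone carbon bridging them. In this class one molecule passes through the saddle point; its barriers here are measured from the minimum at the reactant end of the path, at B3LYP-D3(BJ)/def2-SVP, gas phase, on that level's own geometries and harmonic frequencies. At absolute zero the vibrations still hold energy, the zero-point energy; its change up to the saddle point corrects the electronic barrier. +0.3 kcal/mol: that is the correction of this step, whose barrier is 30.5 kcal/mol in electronic energy and 30.8 kcal/mol with zero-point energy. Over 45 counted steps of the class: a median correction of -1.7 kcal/mol, -2.5 kcal/mol to -0.2 kcal/mol for four in five; this step's correction lies over that range. On a further step of the class take 1.7 kcal/mol off the electronic barrier and keep a margin of 1.5 kcal/mol: that held in at least four of five counted steps. The rule's answer for this step is 28.8 kcal/mol, the calculated barrier 30.8 kcal/mol; they part by 2.0 kcal/mol: outside the margin.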